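Take the reactant as drawn: `[H]/N=[CH:6]\[CH2:1][CH:8]=O`. C1 is a methylene carbon with a group on each side. On one side stands C6, the carbon of an imine group; it carries H6 and a double bond to a nitrogen with its own hydrogen. On the other side stands C8, the carbon of an aldehyde group. The same molecule with the aldehyde atoms labelled as well is `[H]/N=[CH:6]\[CH2:1][CH:8]=[O:3]`, where C8 carries H8 and a double bond to O3.

Two channels are told from this one reactant. Channel 2 is drawn as `[H]/N=[CH:6]\[CH2:1][CH:8]=O>>N=[C:6]=[CH2:1].O=[CH2:8]`. Here C6-H6 breaks, C1-C8 breaks, and C8-H6 forms as a new bond. C1-C6 rises to a double bond. The two molecules on the product side are `C=C=N` and `C=O`.

Channel 1 is drawn as `[H]/N=[CH:6]\[CH2:1][CH:8]=[O:3]>>[O+:3]#[C-:8].N=[C:6]=[CH2:1].[H][H]`. Here C6-H6, C8-H8 and C1-C8 all break, and H6-H8 forms as a new bond. C1-C6 rises to a double bond here too. C8-O3 is drawn as a double bond in the reactant and as a triple bond in the product. The channels differ in the partner of H6: in the product of channel 2 it is bonded to C8, and in the product of channel 1 it is bonded to H8.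

How high is the barrier of each channel? For the energies, what follows is electronic energy at B3LYP-D3/TZVP in the gas phase wherever nothing else is named, with each barrier counted from the reactant as the data set optimised it on its own. The energies are the RGD1 data set's own, at B3LYP-D3/TZVP; the set assigned each saddle point to its reaction with a trained classifier and reports no path followed from any of them at a DFT level; bond orders and charges are ours, at B3LYP-D3(BJ)/def2-SVP on the data set's geometries. For the saddle points, charges are IAO charges and bond orders are Wiberg bond orders in the IAO basis, at B3LYP-D3(BJ)/def2-SVP on the data set's geometries.

At the saddle point of channel 2 the reacting atoms C1, C6, H6 and C8 form a ring of four atoms. How far have C8-H6, C6-H6 and C1-C8 come? The three forming and breaking bonds have made 57% of their change in bond order on average at the transition state of channel 2.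

At the saddle point of channel 1, five of the six named atoms form a ring, and a bond that changes lies outside it. How far have H6-H8, C8-H8, C6-H6 and C1-C8 come? The four forming and breaking bonds have made 62% of their change in bond order on average at the transition state of channel 1.

Now the heights. From channel 1 to channel 2 the barrier in electronic energy at B3LYP-D3/TZVP in the gas phase (above the reactant as the data set optimised it on its own) goes down by 5.9 kcal/mol, from 82.6 kcal/mol to 76.7 kcal/mol. No winner is named among these channels: the data set holds further channels from this reactant that are not told here.

What of the energy between the two sides of each reaction? The reaction energy in electronic energy at B3LYP-D3/TZVP in the gas phase (between the molecules of the two sides, each as the data set optimised it on its own) on channel 1, 37.3 kcal/mol, is higher than that on channel 2, 28.8 kcal/mol.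

How evenly do the changing bonds share their change? The synchronicity at the transition state of channel 1, 0.94, is larger than that at the transition state of channel 2, 0.70. How do the two carbon-hydrogen bonds that break in channel 1 stand against each other? C8-H8 and C6-H6 are about equally far along at the transition state of channel 1. In channel 2 the bond to ask about is C1-C8: at the transition state of channel 2, C1-C8 is less advanced than C8-H6, and at the transition state of channel 2, C6-H6 is further along than C1-C8.

What charge sits on the carbons common to both channels? Channel 2 shows C6 with a charge of 0.29 e at the transition state of channel 2 and C1 with a charge of -0.36 e. Channel 1 shows C6 with a charge of 0.17 e at the transition state of channel 1 and C1 with a charge of -0.40 e.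

Where does each saddle point stand between its reactant and its products? The transition state of channel 2 is central, and the transition state of channel 1 is late.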